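Note to self: start from the drawing. The alkene `CC/[CH:1]=[CH:4]/C` carries an ethyl group on C1 and a methyl group on C4, one alkyl group per alkene carbon, drawn trans across C1-C4. The azine `[cH:6]1[cH:11][n:5][n:3][cH:9][n:10]1` is a six-membered ring of three carbons and three nitrogens. C11 and C9 stand opposite each other in that ring, and each bears one hydrogen. The product side is one molecule, `CC[C@@H:1]1[C@H:11]2[CH:6]=[N:10][C@H:9]([N:3]=[N:5]2)[C@H:4]1C`. As drawn, from left to right, this step is a Diels-Alder reaction of an azine with an alkene or allene.

Two new bonds appear on the product side. C11-C1 forms, which puts the ethyl-bearing carbon on C11, and C9-C4 forms, which puts the methyl-bearing carbon on C9. No bond breaks outright in the drawing; everything else that changes is a bond order. C1-C4 drops to a single bond. In the old ring, C6-C11, C11-N5, N3-C9 and C9-N10 each drop to a single bond, while N5-N3 and C6-N10 each rise to a double bond. The product is a bicycle with C11 and C9 as its bridgeheads, and the three bridges between them have two atoms each. C1, C4, C11 and C9 are all drawn as stereocentres there, each carrying one hydrogen.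

The two reaction energies told here are taken between the separate, relaxed molecules of the two sides, as the product side's energy less the reactant side's; everything here is at B3LYP-D3(BJ)/def2-SVP in the gas phase, the geometries and harmonic frequencies too; in this class two molecules become one; 298.15 K, every species an ideal gas at 1 atm. For this step the calculation gives a reaction energy of -15.3 kcal/mol in electronic energy and of 3.6 kcal/mol in free energy: its correction is +18.9 kcal/mol. The entropy term alone comes to +15.7 kcal/mol: the product is one molecule where two moved and turned freely, and that motion is now vibration; the remaining +3.2 kcal/mol of the correction comes from zero-point energy and thermal enthalpy. Whatever the class, over 22,021 computed steps in which two molecules become one, the largest with 28 non-hydrogen atoms, the corrections centre on a median of +18.1 kcal/mol, with four in five between +16.1 kcal/mol and +19.7 kcal/mol; for a step whose class is not counted, that gives: electronic reaction energy plus 18.1 kcal/mol, margin 2.0 kcal/mol. That margin comes from the classes counted, most of them cycloadditions, and does not hold for every class: many steps that join two molecules add only about 15 kcal/mol. Within the class, over 586 counted steps, the correction has its median at +18.7 kcal/mol; +17.4 kcal/mol to +20.2 kcal/mol holds four of five; the step told here stands inside that range. Knowing the class sharpens the estimate: add 18.7 kcal/mol to the electronic reaction energy of a further step to reach the one in free energy, margin 1.5 kcal/mol (how far that range reaches from its median); what the margin covers is the correction's spread, not the error of a reaction energy. For this step the count of molecules alone leads to 2.8 kcal/mol, the calculation to 3.6 kcal/mol: a gap of 0.8 kcal/mol, inside the count's margin of 2.0 kcal/mol. The class's rule yields -15.3 kcal/mol plus 18.7 kcal/mol, that is 3.4 kcal/mol, and leaves 0.2 kcal/mol to the computed 3.6 kcal/mol: inside the class's margin of 1.5 kcal/mol; on this step the class's rule is the closer of the two. With the geometries unchanged, a better level, ωB97M-V/def2-TZVP, gives this step an electronic reaction energy of -19.2 kcal/mol. In free energy that makes -0.3 kcal/mol, too near zero to call uphill or downhill.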